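In `c1ccc([C:2]#[N+:1][N-:7][CH:3]=[CH2:9])cc1>>c1ccc([C:2]2=[N:1][N:7]=[CH:3][CH2:9]2)cc1` one bond has to be made, C2-C9, and none has to be broken outright. As drawn, from left to right, this step is a 1,5-electrocyclisation of an N-vinyl nitrile imine.

The reactant is an open chain of five reacting atoms, C2, N1, N7, C3 and C9, with a phenyl ring on C2 at one end and a terminal methylene carbon, C9, at the other. C2 is joined to N1 by a triple bond. N1 bears a formal positive charge and N7 a formal negative charge, and the two nitrogens carry no hydrogen. N7 holds the vinyl group: C3 bears one hydrogen and is doubly bonded to C9, which bears two. The new bond links the two ends of the chain, so a ring closes. Three further bonds of the chain change as drawn. C2-N1 drops from a triple to a double bond. C3-C9 drops to a single bond. N7-C3 rises to a double bond. N7-N1 is drawn single on both sides of the reaction. Counting a triple bond as three and a double bond as two, the bonds among the five atoms come to seven in the reactant and seven in the product. The bonds of the phenyl ring stay as drawn. The product is a neutral five-membered ring in which C9 is the methylene carbon between C2 and C3, C2 bears the phenyl ring, C3 bears its one hydrogen, and neither nitrogen bears a formal charge.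

Geometries from B3LYP-D3(BJ)/def2-SVP; on them electronic energies in the gas phase, barriers from the reactant at its lowest located minimum. 18.5 kcal/mol at M06-2X/def2-TZVP, 13.5 kcal/mol at ωB97M-V/def2-TZVP: this step's barrier moves by -5.0 kcal/mol between the two. Eight of ten of the 52 steps of its class computed alike show a move between -5.1 kcal/mol and -3.7 kcal/mol, with a median of -4.8 kcal/mol: this step lies inside that span. For a next step of this class computed alike: add the class's median to the barrier at M06-2X/def2-TZVP and allow for 1.1 kcal/mol: in eight of ten or more of these steps the sum lay that near the barrier at ωB97M-V/def2-TZVP. On this step itself 18.5 kcal/mol with the median added gives 13.7 kcal/mol, 0.2 kcal/mol from the 13.5 kcal/mol at ωB97M-V/def2-TZVP: within that allowance; without the median added the miss is 5.0 kcal/mol; this step is itself among the 52 steps counted.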